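Which bonds change in `[F:1][C:8][F:4].CCOC(=O)C(C)(C)[C:6]#[CH:9]>>CCOC(=O)C(C)(C)[C:6]1=[CH:9][C@@:8]1([F:1])[F:4]`, and how high is the barrier of this step?

Two bonds have to be made, C8-C9 and C8-C6, and none has to be broken. One further bond changes: C9-C6 drops from a triple to a double bond. The step drawn here, read from left to right, is an addition of a singlet carbene to an alkyne (a cyclopropene forms).

Take the two molecules in turn. The carbene is difluorocarbene, `[F:1][C:8][F:4]`: C8 is bonded to two atoms, F1 and F4, and to nothing else. It carries no hydrogen and no carbon group, and no formal charge is drawn on it. The alkyne is `[CH:9]#[C:6]C(C)(C)C(=O)OCC`, an ethyl ester with a terminal triple bond between C9 and C6. C9 is the end of the chain and bears one hydrogen. C6 bears the rest of the chain: a quaternary carbon with two methyl groups and the ester group on it, and the ester oxygen carries the ethyl group. That carbon and its groups take no part in the bond changes as drawn. Neither reactant contains a ring. Both new bonds start at the same atom, C8, and they end at the two carbons of the triple bond, one each.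

The product, `CCOC(=O)C(C)(C)[C:6]1=[CH:9][C:8]1([F:1])[F:4]`, holds a three-membered ring of C6, C9 and C8. C8 now bears F1 and F4 and two ring bonds; C9 keeps its hydrogen on the ring double bond to C6, and C6 keeps the quaternary carbon.

Barriers from the separated molecules, in electronic energy, in the gas phase, on geometries optimised at B3LYP-D3(BJ)/def2-SVP. Between B3LYP/def2-SVP and B3LYP-D3(BJ)/def2-SVP this step's barrier moves by -5.1 kcal/mol: from 7.5 kcal/mol to 2.4 kcal/mol. Over 46 steps of the class, computed alike, that change has a median of -4.8 kcal/mol; its middle eight tenths run from -5.2 kcal/mol to -3.8 kcal/mol: this step lies inside that span. A next step of this class computed alike: its barrier at B3LYP/def2-SVP plus the class's median, give or take 1.0 kcal/mol, is what to expect at B3LYP-D3(BJ)/def2-SVP: it held in eight of ten or more of these steps. On this step itself 7.5 kcal/mol with the median added gives 2.7 kcal/mol, 0.3 kcal/mol from the 2.4 kcal/mol at B3LYP-D3(BJ)/def2-SVP: within that allowance; taken as it is, the barrier at B3LYP/def2-SVP misses that at B3LYP-D3(BJ)/def2-SVP by 5.1 kcal/mol; this step is itself among the 46 steps counted.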